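`COc1ccc([S@@:5](=[O:1])[C@@H:3](C)[CH3:9])cc1>>COc1ccc([S:5][OH:1])cc1.C[CH:3]=[CH2:9]`

`COC(=O)c1ccc([S@@:5](=[O:1])[C@@H:3](C)[CH3:9])cc1>>COC(=O)c1ccc([S:5][OH:1])cc1.C[CH:3]=[CH2:9]`

As drawn, from left to right, either reaction is a sulfoxide syn elimination.

One thing differs between the two structures: the group para to sulfur on the benzene ring, methoxy in the methoxy member and methoxycarbonyl in the methoxycarbonyl member. Everything else is the same in both. Each reactant is an aryl isopropyl sulfoxide: S5 carries the ring, O1 on a drawn double bond, and the isopropyl group through its middle carbon C3. C9 is one of the two methyl carbons on C3, and H9 is one of the hydrogens on C9; the other methyl carbon carries no label. Bond changes, the same for both members: H9-O1 forms, H9-C9 breaks and C3-S5 breaks. C9-C3 rises to a double bond. The sulfur-oxygen link stays, drawn double in the sulfoxide and single in the product. Now the position of the changed group: it sits on the ring carbon opposite the one bonded to S5. It is on no reacting atom and next to none, with the ring between it and S5. In the methoxy member, an oxygen is attached to that ring carbon and bears a methyl. In the methoxycarbonyl member, a carbonyl carbon is attached there and bears a methoxy oxygen. That group is a methyl ester. Products: propene, built from C3, C9 and the unlabelled methyl, and an arenesulfenic acid that keeps the ring and its group, with the former H9 on O1 and O1 on S5.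

The barriers are given in electronic energy, all of them at B3LYP-D3(BJ)/def2-SVP; one set of geometries, from the gas phase, serves both media; a barrier means, for both members, the height above the reactant at its lowest located minimum; which barrier is the lower is said only for gaps over 1.0 kcal/mol.

In the gas phase the barrier is 22.9 kcal/mol for the methoxy member and 21.8 kcal/mol for the methoxycarbonyl member; the gap is 1.1 kcal/mol, and the lower barrier is the methoxycarbonyl member's.

In a conductor-like polarizable continuum model of acetonitrile one finds a barrier of 25.1 kcal/mol for the methoxy member and of 23.6 kcal/mol for the methoxycarbonyl member: the methoxycarbonyl member has the lower barrier, by 1.5 kcal/mol.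

With the change of medium the methoxy member's barrier moves by +2.2 kcal/mol and the methoxycarbonyl member's by +1.8 kcal/mol; the methoxycarbonyl member's barrier less the methoxy member's makes a gap of -1.1 kcal/mol before the change and of -1.5 kcal/mol after, a move of 0.4 kcal/mol.

Across 74 counted pairs of 69 reactions in this class, the same change of medium moves a barrier by 1.8 kcal/mol in the median and a pair's gap by 0.5 kcal/mol, sizes without sign; eight of ten gaps move by 1.5 kcal/mol or less; counted over the 59 pairs whose gap is called in the gas phase: the same order in the conductor-like model of acetonitrile in 53, the other order in 2, too close to call in 4; this pair is among those counted.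

Where a further pair of the class comes in, the gap in the conductor-like model of acetonitrile is estimated as the gap in the gas phase, plus or minus 1.5 kcal/mol in eight cases of ten; a barrier by itself moves by 1.8 kcal/mol in the median, at least twice as far as a gap (0.5 kcal/mol); none of these numbers says how accurate the continuum model is.

Worked on this pair: a move of 0.4 kcal/mol, within the allowance of 1.5 kcal/mol; and the order stands: the lower barrier is the methoxycarbonyl member's in the gas phase and in the conductor-like model of acetonitrile.

How often such an estimate holds was counted on some computed cases of the class; for further cases it may hold less often.

B3LYP-D3(BJ)/def2-SVP puts the gas-phase barriers too low: on the same geometries ωB97M-V/def2-TZVP gives 35.3 kcal/mol for the methoxy member and 34.3 kcal/mol for the methoxycarbonyl member.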